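A: Take the groups around the reacting atoms in `O([C@H](C)[C:4]([O-:8])=O)c1ccc(C(C(=C)C)=O)c(Br)c1.[CH3:7][Br:3]>>C=C(C(=O)c1ccc(O[C@@H]([C:4](=O)[O:8][CH3:7])C)cc1Br)C.[Br-:3]`. O8 is the formally charged oxygen of a carboxylate on C4. C4 also carries a doubly bonded oxygen and is joined to the stereocentre, which bears a methyl group and the ether oxygen on the ring. C7 is a methyl carbon with three hydrogens and Br3 on it.

B: And the rest of the substrate? The ring carries a bromine and a ketone with a carbon-carbon double bond beside it.

A: Those groups are drawn unchanged on both sides, and none of them is bonded to O8 or C7.

B: Then what has to change?

A: O8-C7 forms and C7-Br3 breaks. In the product, C4 and O8 belong to an ester group with C7 as its methyl carbon, and Br3 stands alone as bromide.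

What happens here is an SN2 attack on an alkyl halide by a carboxylate.

B: How far apart are O8, C7 and Br3 at the saddle?

A: The computed structure has lengths of 2.01 Å for O8-C7 and 2.40 Å for C7-Br3 at the saddle point.

B: What are the reference lengths for those two bonds?

A: Beside them stand C7-Br3 at 1.97 Å at the path's reactant end and O8-C7 at 1.43 Å at the product end of the path.

B: What do the bond orders say about the two changing bonds?

A: Here the charges and the Wiberg bond orders are those of GFN2-xTB. The saddle point has an O8-C7 bond order of 0.32 in the transition state and a C7-Br3 bond order of 0.58.

B: O8 is also bonded to C4. What does that bond look like in the same picture?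

A: The calculation shows a C4-O8 bond order of 1.40.

B: Which partner supplies the electrons, and which receives them?

A: The substrate has given up charge at the saddle point, and the bromomethane has taken up charge at the saddle point.

B: That leaves the energy. How high is this step?

A: The neural network potential OrbMol v2 gave both geometries and energies. Barriers count from the complex of both partners, in gas-phase electronic energy, if nothing else is said. For this step, the calculation puts forward a 14.5 kcal/mol barrier. The barrier is that of one initial conformer. The potential mimics ωB97M-V with def2-TZVPD.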